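The forecaster saw two drawn structures, the bonds that change, and the method to be used; it saw no energy, no length and no bond order. The reactant is `C[C@@:9]1(N)[CH:7]=[C:3]([O-])[N@@+:8]1(C)O`. It is a ring of four atoms, N8, C9, C7 and C3. N8 carries a formal positive charge, a methyl group and a hydroxyl group. C3 carries an oxygen with a formal negative charge. C9 carries a methyl group and an amino group.

What has to happen can be read off the product, `C/[C:9](N)=[CH:7]\[C:3](=O)[N:8](C)O`. N8-C9 breaks, and the ring is gone. C9-C7 rises to a double bond. C3-C7 drops to a single bond, and the oxygen on C3 becomes a carbonyl oxygen. The formal charges of the reactant are absent in the open chain.

How far along would the saddle point lie? The forecaster reasoned that a small ring with separated charges is a poor starting point and that the neutral conjugated chain should lie very much below it. It expected the amino and methyl groups to support positive character growing at C9 as the bond stretches. It pictured the oxygen's lone pair pushing through C3 and C7 toward C9, so that the cleavage would be helped from both ends. With such a driving force the forecaster concluded that the transition state should come early, with the breaking bond stretched only part of the way and the geometry still that of a ring. The barrier was expected to be small.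

The breaking bond comes up for inspection now. In the optimised structures the path shows N8-C9 measuring 1.65 Å at the reactant end of the path and then N8-C9 measuring 1.95 Å at the transition state. For this distance, the forecast of 2.02 Å for N8-C9 was 0.07 Å too long, which counts as a hit.

How much of the bond is left there? A convention is needed: the bond orders are of Wiberg's kind, in the IAO basis and the charges are IAO charges, at B3LYP-D3(BJ)/def2-SVP. The saddle point has a bond order of 0.45 for N8-C9 at the transition state, and N8-C9 has made 39% of its change in bond order. Around the four reacting atoms it also has a bond order of 1.05 for C9-C7 and a bond order of 1.45 for C3-C7. The charges on the two ends of the breaking bond can be set side by side: N8 goes from a charge of 0.08 e on N8 at the reactant end of the path to a charge of 0.01 e on N8 at the transition state, and C9 from a charge of 0.25 e on C9 at the reactant end of the path to a charge of 0.27 e on C9 at the transition state. In the calculation the path runs in one stage. As to the place of the saddle point on the path, the blind forecast that the transition state would be early holds: the saddle point is early.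

How high is the climb? For the energies, barriers are counted from the minimum at the reactant end of the path; unless something else is named they are given in electronic energy, in the gas phase, at ωB97M-V/def2-TZVP//B3LYP-D3(BJ)/def2-SVP. The opening comes with a reaction energy of -30.9 kcal/mol in electronic energy between the minima at the two ends of the path at ωB97M-V/def2-TZVP//B3LYP-D3(BJ)/def2-SVP in the gas phase. The computed climb is a barrier in electronic energy above the minimum at the reactant end of the path at ωB97M-V/def2-TZVP//B3LYP-D3(BJ)/def2-SVP in the gas phase that comes to 3.2 kcal/mol. The blind forecast of 8.0 kcal/mol for the barrier in electronic energy above the minimum at the reactant end of the path at ωB97M-V/def2-TZVP//B3LYP-D3(BJ)/def2-SVP in the gas phase was 4.8 kcal/mol too high.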